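`CC(C)/[CH:6]=[S+:3]/[O-:1].Clc1cccc([CH:7]=[CH2:4])c1>>CC(C)[C@@H:6]1[S:3][O:1][CH2:4][C@H:7]1c1cccc(Cl)c1`

`CC(C)/[CH:6]=[S+:3]/[O-:1].C1CC1[CH:7]=[CH2:4]>>CC(C)[C@@H:6]1[S:3][O:1][CH2:4][C@H:7]1C1CC1`

Taken from left to right as drawn, the one reaction is a 1,3-dipolar cycloaddition of a sulfine (a thiocarbonyl oxide) to an alkene and so is the other.

One group is swapped between these two drawings: at C7 of the alkene, the 3-chlorophenyl member carries a 3-chlorophenyl ring and the cyclopropyl member a cyclopropyl ring. On the left-hand side of each reaction stand two molecules. One is the sulfine, with an isopropyl group on C6, C6 double-bonded to S3, and S3 bonded to O1; S3 carries a formal plus charge and O1 a formal minus charge. The other is a terminal alkene, C7 double-bonded to C4, with C4 a bare methylene end. On the right-hand side of each stands one molecule, a saturated five-membered ring running C6, S3, O1, C4, C7 and back to C6, with no formal charges. Two new bonds appear in it: C6-C7 forms and O1-C4 forms. No bond is lost outright as drawn. C6-S3 drops to a single bond, and so does C7-C4. The changed group stands on C7 on both sides, directly on an atom whose bonds change: on the left an alkene carbon, on the right a ring carbon bonded to C6 and C4. In the 3-chlorophenyl member the chlorine lies further off, on the benzene ring, meta to the carbon attached to C7.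

The same structures, those optimised in the gas phase, are used in both media; lower means more negative or less positive, and a lower member is named only where the two differ by more than 1.0 kcal/mol; the level B3LYP-D3(BJ)/def2-SVP and electronic energy are common to the four reaction energies; for both members the reaction energy is taken between the separate, relaxed molecules of the two sides, right-hand side less left-hand side. The 3-chlorophenyl member's reaction energy in the gas phase amounts to -42.4 kcal/mol, the cyclopropyl member's to -43.5 kcal/mol: the cyclopropyl member is lower in reaction energy by 1.1 kcal/mol. In a conductor-like polarizable continuum model of acetonitrile the 3-chlorophenyl member shows a reaction energy of -38.9 kcal/mol, the cyclopropyl member one of -40.1 kcal/mol: a difference of 1.2 kcal/mol, and the cyclopropyl member lies lower. The difference, the cyclopropyl member's reaction energy less the 3-chlorophenyl member's, is itself a reaction energy: that of a formal exchange, the cyclopropyl member's reaction run forwards and the 3-chlorophenyl member's run backwards. Between the gas phase and the conductor-like model of acetonitrile the shifts in reaction energy are +3.5 kcal/mol for the 3-chlorophenyl member, +3.4 kcal/mol for the cyclopropyl member; the difference between the two changes by 0.1 kcal/mol, from -1.1 kcal/mol to -1.2 kcal/mol. For this class the count runs over 480 pairs, which draw on 376 reactions: the median shift of a reaction energy is 3.4 kcal/mol in size, the median change of a difference 0.6 kcal/mol; eight in ten differences change by 1.1 kcal/mol or less; a lower member can be named in the gas phase in 374 pairs: in the conductor-like model of acetonitrile the same member is lower in 338, the other in none, and the call is too close in 36; this pair is part of that count. For a pair of the class that was not counted, the difference in the gas phase is kept as the estimate in the conductor-like model of acetonitrile, with 1.1 kcal/mol either way covering eight cases out of ten; in 338 of the 374 ranked pairs the lower member stays the same; single reaction energies are shifted at least twice as much, 3.4 kcal/mol against 0.6 kcal/mol in the median; the 1.1 kcal/mol reflects how the differences scatter, not how accurate the continuum model is. Carried over unchanged, this pair's difference would be off by 0.1 kcal/mol, within the 1.1 kcal/mol allowed; in the gas phase as in the conductor-like model of acetonitrile, the lower reaction energy belongs to the cyclopropyl member.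

How often such an estimate holds was counted on some computed cases of the class; for further cases it may hold less often.

A basis as small as def2-SVP describes oxidised sulfur poorly. With the geometries unchanged, a better level, ωB97M-V/def2-TZVP, gives gas-phase reaction energies of -34.4 kcal/mol for the 3-chlorophenyl member and -35.2 kcal/mol for the cyclopropyl member.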